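Which bonds have to be made and which broken, between which labelled atoms, in `C[C:8]#[N+:7][O-:2].Fc1ccc([C:5](c2ccccc2)=[S:9])cc1>>C[C:8]1=[N:7][O:2][C@@:5](c2ccccc2)(c2ccc(F)cc2)[S:9]1`?

As drawn, from left to right, this step is a 1,3-dipolar cycloaddition of a nitrile oxide to a thiocarbonyl group.

The product side has two new bonds, C8-S9 and O2-C5. In the reactants, C8 and O2 belong to one molecule, while C5 and S9 belong to the other. No atom leaves its partner, and no bond is gone outright. Of the multiple bonds on the left, S9-C5 drops to a single bond, and C8-N7, triple on the left, is double on the right.

What are the two molecules on the left? One is acetonitrile oxide: a methyl group stands on C8, C8 is triple-bonded to N7, and N7 is bonded to O2, with a formal positive charge on N7 and a formal negative charge on O2. The other is a diaryl thioketone: C5 carries a phenyl ring and a para-fluorophenyl ring and is double-bonded to S9.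

What stands on the right? There is one uncharged molecule, with a five-membered ring that runs C8, N7, O2, C5, S9 and back to C8.

What sits at the reacting atoms in the product? C5 has four different neighbours, namely O2, S9 and the two aryl rings, and the product is drawn as a single enantiomer with a defined configuration at C5. C8 has three neighbours: the methyl carbon, N7 and S9. S9 has two, C8 and C5.

Both levels are run on one set of geometries, from B3LYP-D3(BJ)/def2-SVP; by reaction energy is meant the difference between the separate, relaxed molecules of the two sides; the energies are electronic, in the gas phase. This step's reaction energy reads -33.5 kcal/mol at B3LYP-D3(BJ)/def2-SVP and -42.3 kcal/mol at ωB97M-V/def2-TZVP, a shift of -8.8 kcal/mol. In this class, with 71 steps counted, the shift has a median of -7.5 kcal/mol, eight of ten from -9.4 kcal/mol to -6.5 kcal/mol; this step, one of those counted, lies inside that span. For a further step in this class, the estimate of the reaction energy at ωB97M-V/def2-TZVP is the value at B3LYP-D3(BJ)/def2-SVP less 7.5 kcal/mol, with a margin of 1.9 kcal/mol (how far that span reaches from its median); what the margin covers is the shift's spread among the counted steps, not the error of either level. For this step the rule yields -33.5 kcal/mol less 7.5 kcal/mol, that is -41.0 kcal/mol; the calculation at ωB97M-V/def2-TZVP has -42.3 kcal/mol; the difference, 1.3 kcal/mol, is inside the margin.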